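`CC(=O)[C:5]([CH:3]=[CH2:9])=[CH2:8].C[N:4]=[O:7]`

An acetyl group sits on C5, the inner carbon of the diene `[CH2:9]=[CH:3][C:5](=[CH2:8])C(C)=O`, right next to the methylene end C8, while the other arm, C3-C9, ends in a bare methylene, C9. The partner `C[N:4]=[O:7]` carries a methyl group on N4, and its O7 has no substituent. The change as drawn reads `CC(=O)[C:5]([CH:3]=[CH2:9])=[CH2:8].C[N:4]=[O:7]>>CC(=O)[C:5]1=[CH:3][CH2:9][N:4](C)[O:7][CH2:8]1`.

The step drawn here, read from left to right, is a hetero-Diels-Alder reaction of a diene with a heterodienophile.

Two bonds form, C9-N4 and C8-O7, and they close a ring of six atoms. C5-C8 and C9-C3 each drop to a single bond, C3-C5 rises to a double bond, and N4-O7 drops to a single bond. The acetyl group stays on C5, which is now part of the ring double bond.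

How hard should this be? The forecaster reasoned that the nitrogen-oxygen pi bond would be weak. The forecaster thought that this would make the partner a very reactive dienophile. The forecaster judged that the acetyl group should slightly slow the step. As for the energy of the whole change, the forecaster reasoned that two weak pi bonds would be traded for two new single bonds. The forecaster thought that the product would gain from the acetyl group's conjugation with the ring double bond. The forecaster expected the gain to be smaller than in an all-carbon case because lone pairs would repel each other across the new nitrogen-oxygen single bond.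

Unless something else is named, an energy here is an electronic energy at ωB97M-V/def2-TZVP on geometries from B3LYP-D3(BJ)/def2-SVP in the gas phase, and a barrier is counted from the separated molecules. The calculation puts the step at a 17.9 kcal/mol barrier in electronic energy above the separated molecules at ωB97M-V/def2-TZVP//B3LYP-D3(BJ)/def2-SVP in the gas phase. As to the climb, the blind forecast of 12.0 kcal/mol for the barrier in electronic energy above the separated molecules at ωB97M-V/def2-TZVP//B3LYP-D3(BJ)/def2-SVP in the gas phase came out 5.9 kcal/mol too low.

That figure is the bare electronic energy, and other kinds of energy can be quoted for the same saddle point. With zero-point energy included, the step shows a 19.9 kcal/mol barrier in electronic energy with zero-point energy above the separated molecules at ωB97M-V/def2-TZVP//B3LYP-D3(BJ)/def2-SVP in the gas phase. Enthalpy comes next, with an 18.8 kcal/mol barrier in enthalpy above the separated molecules at ωB97M-V/def2-TZVP//B3LYP-D3(BJ)/def2-SVP in the gas phase. Free energy then brings a 33.1 kcal/mol barrier in free energy (harmonic, 1 atm) above the separated molecules at ωB97M-V/def2-TZVP//B3LYP-D3(BJ)/def2-SVP in the gas phase. Treating the low modes after Grimme yields a 33.1 kcal/mol barrier in free energy (low modes after Grimme, 1 atm) above the separated molecules at ωB97M-V/def2-TZVP//B3LYP-D3(BJ)/def2-SVP in the gas phase.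

The standard state of a free energy for dissolved molecules is the agreed concentration at which every species is taken to stand, whatever the real mixture holds. On the molar footing, the harmonic treatment has a 31.2 kcal/mol barrier in free energy (harmonic, 1 M) above the separated molecules at ωB97M-V/def2-TZVP//B3LYP-D3(BJ)/def2-SVP in the gas phase. The Grimme treatment on that footing has a 31.2 kcal/mol barrier in free energy (low modes after Grimme, 1 M) above the separated molecules at ωB97M-V/def2-TZVP//B3LYP-D3(BJ)/def2-SVP in the gas phase.

What happens if the geometries stay and only the method for the energy changes? With the saddle point and the minima on both sides kept as optimised at B3LYP-D3(BJ)/def2-SVP, the barrier in electronic energy above the separated molecules in the gas phase comes to 8.2 kcal/mol at B3LYP-D3(BJ)/def2-SVP, 10.0 kcal/mol at PBE0-D3(BJ)/def2-TZVP, 15.8 kcal/mol at ωB97X-D/6-311+G(d,p), 14.1 kcal/mol at ωB97X-D/def2-SVP and 17.9 kcal/mol at ωB97M-V/def2-TZVP. Set against the geometry's own level, in electronic energy in the gas phase, the change from B3LYP-D3(BJ)/def2-SVP to PBE0-D3(BJ)/def2-TZVP//B3LYP-D3(BJ)/def2-SVP raises the barrier, counted from the separated molecules, by 1.8 kcal/mol. Likewise, in electronic energy in the gas phase, the change from B3LYP-D3(BJ)/def2-SVP to ωB97X-D/def2-SVP//B3LYP-D3(BJ)/def2-SVP raises the barrier, counted from the separated molecules, by 5.9 kcal/mol. The third comparison runs the same way: in electronic energy in the gas phase, the change from B3LYP-D3(BJ)/def2-SVP to ωB97X-D/6-311+G(d,p)//B3LYP-D3(BJ)/def2-SVP raises the barrier, counted from the separated molecules, by 7.6 kcal/mol.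

The step ends in the ring product. The path has a reaction energy in electronic energy between the minima at the two ends of the path at ωB97M-V/def2-TZVP//B3LYP-D3(BJ)/def2-SVP in the gas phase that comes to -30.0 kcal/mol. The free molecules have a reaction energy in electronic energy between the separate, relaxed molecules of the two sides at ωB97M-V/def2-TZVP//B3LYP-D3(BJ)/def2-SVP in the gas phase that comes to -40.5 kcal/mol. The blind forecast of -30.0 kcal/mol for the reaction energy in electronic energy between the separate, relaxed molecules of the two sides at ωB97M-V/def2-TZVP//B3LYP-D3(BJ)/def2-SVP in the gas phase came out 10.5 kcal/mol too high.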